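Start with what the drawing of the trifluoroacetyl member shows, `CS[C:7](=[S:2])[O:4][C@H:5](C)[CH2:8]CC(=O)C(F)(F)F`. C5 carries a methyl group, a hydrogen and the oxygen O4. O4 is joined to C7, and C7 carries the doubly bonded sulfur S2 and a methylthio group. Next door to C5 stands C8, a carbon with two hydrogens, one of them named H8, and a chain going outward. All four members share this end of the molecule, and they share these labels.

The step itself reads straight from the drawing: `CS[C:7](=[S:2])[O:4][C@H:5](C)[CH2:8]CC(=O)C(F)(F)F>>CS[C:7]([SH:2])=[O:4].C/[CH:5]=[CH:8]/CC(=O)C(F)(F)F`. S2 takes H8 from C8, and the reacting atoms S2, C7, O4, C5, C8 and H8 form a ring of six atoms at the transition state. The H8-S2 bond forms, H8-C8 breaks and C5-O4 breaks. C8-C5 rises to a double bond, O4-C7 rises to a double bond and C7-S2 drops to a single bond. One side of the product is `CSC(=O)S`, and the other is the alkene `C/C=C/CC(=O)C(F)(F)F`.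

The members differ on the methylene attached to C8. In the trifluoroacetyl member that methylene carries a ketone carbonyl with a trifluoromethyl group on it. In the acetoxymethyl member, `CSC(=S)O[C@@H](C)CCCOC(C)=O`, it carries a second methylene, which bears the oxygen of an acetate ester. In the propanoyl member, `CCC(=O)CC[C@H](C)OC(=S)SC`, it again carries a ketone carbonyl, this time with an ethyl group. In the 2-furyl member, `CSC(=S)O[C@H](C)CCc1ccco1`, it carries a furan ring, attached through the ring carbon next to the ring oxygen. Two members have a ketone at the same place, one has an ester oxygen and one has a furan ring. In all four the group stands outside the ring of reacting atoms.

From these drawings the forecaster pictured a partial positive charge on C5 at the transition state. It reasoned that a group pulling electrons near C8 would destabilise that charge and raise the barrier. The forecaster expected that the trifluoroacetyl member would have the highest barrier, with the strongest pull of the set. The plain ketone of the propanoyl member should come next below it. The forecaster thought that the acetoxymethyl member would sit near the unperturbed value, since its ester oxygen should exert a diluted pull. The forecaster argued that the 2-furyl member would have the lowest barrier, with a mildly electron-rich ring that could offer a soft stabilising contact near C5.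

Now the calculation: unless something else is named, an energy here is an electronic energy at ωB97M-V/def2-TZVP on geometries from B3LYP-D3(BJ)/def2-SVP in the gas phase and a barrier is counted from the reactant at its lowest located minimum. The blind forecast that the barriers would rise in the order the 2-furyl member, the acetoxymethyl member, the propanoyl member and the trifluoroacetyl member stays open: the calculation does not settle it: in rising order of the barrier in electronic energy above the reactant at its lowest located minimum at ωB97M-V/def2-TZVP//B3LYP-D3(BJ)/def2-SVP in the gas phase: the 2-furyl member, 38.8 kcal/mol, and the acetoxymethyl member, 39.5 kcal/mol, and the trifluoroacetyl member, 39.5 kcal/mol, and the propanoyl member, 39.6 kcal/mol, about the same. Across the four, the calculation gives a range of 0.8 kcal/mol between the lowest and the highest value of the barrier in electronic energy above the reactant at its lowest located minimum at ωB97M-V/def2-TZVP//B3LYP-D3(BJ)/def2-SVP in the gas phase in the series. The energies from the geometry optimisations themselves come to a range of 2.8 kcal/mol between the lowest and the highest value of the barrier in electronic energy above the reactant at its lowest located minimum at B3LYP-D3(BJ)/def2-SVP in the gas phase in the series.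

What does the whole change cost for each member, from the starting material to the two separated products? In rising order of the reaction energy in electronic energy between the separate, relaxed molecules of the two sides at ωB97M-V/def2-TZVP//B3LYP-D3(BJ)/def2-SVP in the gas phase: the trifluoroacetyl member, 13.8 kcal/mol; the acetoxymethyl member, 15.0 kcal/mol, and the 2-furyl member, 15.1 kcal/mol, about the same; the propanoyl member, 16.4 kcal/mol.

Now the transition state itself. The charges are IAO charges and the bond orders are of Wiberg's kind, in the IAO basis, at B3LYP-D3(BJ)/def2-SVP. The transition state is central in all four members. Bond progress comes next: on average the three forming and breaking bonds stand at 47% of their change in bond order at the transition state of the trifluoroacetyl member, and on average the three forming and breaking bonds stand at 47% of their change in bond order at the transition state of the acetoxymethyl member. In the same terms, on average the three forming and breaking bonds stand at 46% of their change in bond order at the transition state of the propanoyl member, and on average the three forming and breaking bonds stand at 46% of their change in bond order at the transition state of the 2-furyl member.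

How evenly do the bonds change? The optimised structures have a synchronicity of 0.74 at the transition state of the trifluoroacetyl member and a synchronicity of 0.72 at the transition state of the acetoxymethyl member. The remaining pair have a synchronicity of 0.71 at the transition state of the propanoyl member and a synchronicity of 0.72 at the transition state of the 2-furyl member.

Which of the three drawn bonds stands out at the transition state? At the transition state of the trifluoroacetyl member, C5-O4 is further along than H8-S2, and C5-O4 is further along than H8-C8 at the transition state of the trifluoroacetyl member. Next, at the transition state of the acetoxymethyl member, H8-S2 is less advanced than C5-O4, and C5-O4 is further along than H8-C8 at the transition state of the acetoxymethyl member. Then, at the transition state of the propanoyl member, H8-S2 is less advanced than C5-O4, and at the transition state of the propanoyl member, H8-C8 is less advanced than C5-O4. For the furan ring, at the transition state of the 2-furyl member, C5-O4 is further along than H8-S2, and at the transition state of the 2-furyl member, C5-O4 is further along than H8-C8.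

Two single atoms and one distance can be read across the members. At the carbon that parts from its oxygen, the structures carry a charge of 0.11 e on C5 at the transition state of the trifluoroacetyl member and a charge of 0.12 e on C5 at the transition state of the acetoxymethyl member. Then come a charge of 0.10 e on C5 at the transition state of the propanoyl member and a charge of 0.10 e on C5 at the transition state of the 2-furyl member. The sulfur that takes up the hydrogen has a charge of -0.21 e on S2 at the transition state of the trifluoroacetyl member and a charge of -0.22 e on S2 at the transition state of the acetoxymethyl member. Beside these stand a charge of -0.23 e on S2 at the transition state of the propanoyl member and a charge of -0.23 e on S2 at the transition state of the 2-furyl member. For the carbon giving up its hydrogen, the optimised structures have an H8-C8 distance of 1.23 Å at the transition state of the trifluoroacetyl member and an H8-C8 distance of 1.23 Å at the transition state of the acetoxymethyl member, then an H8-C8 distance of 1.23 Å at the transition state of the propanoyl member and an H8-C8 distance of 1.22 Å at the transition state of the 2-furyl member.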